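`O=[C:5]1[CH:2]=[C:8](c2ccccc2)[C@@H:6]1C(F)(F)F>>O=[C:5]=[CH:2]/[C:8](c1ccccc1)=[CH:6]\C(F)(F)F`

`O=[C:5]1[CH:2]=[C:8](c2ccccc2)[C@H:6]1C1CC1>>O=[C:5]=[CH:2]/[C:8](c1ccccc1)=[CH:6]\C1CC1`

Each of the two reactions drawn here, read from left to right, is an electrocyclic ring opening of a cyclobutenone to a vinylketene.

Same in both: a four-membered ring of C5, C2, C8 and C6. C5 is the carbonyl carbon, C2 and C8 share the ring double bond, C8 carries a phenyl ring, and C2 and C6 carry one hydrogen each. The labels mean the same thing in both members, which lets me write the bond changes once.

One bond breaks: C5-C6, the ring bond from the carbonyl carbon to the saturated ring carbon. That opens the ring. No bond forms between atoms that were unbonded in the reactant. As drawn, C5-C2 rises to a double bond, C8-C6 rises to a double bond, and C2-C8 drops to a single bond.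

The one changed group is the substituent on C6. In the trifluoromethyl member, C6 carries a carbon bearing three fluorines. In the cyclopropyl member, it carries a three-membered carbon ring, attached through one of that ring's carbons. Either way, the group sits directly on an atom of the breaking bond, and its own bonds stay as drawn.

Each product is an open chain. The oxygen stays on C5, which is now the central carbon of the ketene unit, and C2 keeps its hydrogen. The phenyl ring remains on C8. C6 stands at the chain end with its hydrogen and the varied group.

The zero of both barriers is the reactant at its lowest located minimum; the energies in both media rest on the geometries optimised in the gas phase; the barriers are given in electronic energy, all of them at B3LYP-D3(BJ)/def2-SVP; no lower barrier is named where the two lie within 1.0 kcal/mol.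

In the gas phase, the trifluoromethyl member has a barrier of 25.3 kcal/mol and the cyclopropyl member one of 28.2 kcal/mol: the trifluoromethyl member has the lower barrier, by 2.9 kcal/mol.

The trifluoromethyl member comes to a barrier of 26.2 kcal/mol in a conductor-like polarizable continuum model of toluene, the cyclopropyl member to one of 29.2 kcal/mol, a gap of 3.0 kcal/mol with the trifluoromethyl member as the lower.

Set against the gas phase, the conductor-like model of toluene moves the trifluoromethyl member's barrier by +0.9 kcal/mol and the cyclopropyl member's by +1.0 kcal/mol: the gap (the cyclopropyl member's barrier less the trifluoromethyl member's) goes from +2.9 kcal/mol to +3.0 kcal/mol and so moves by 0.1 kcal/mol.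

Among 350 counted pairs that 307 reactions of the class form, a barrier's move has a median size of 0.8 kcal/mol, a gap's move one of 0.2 kcal/mol, and eight of ten gaps move by no more than 0.4 kcal/mol; where the gap is called in the gas phase, in 237 pairs, the order holds in the conductor-like model of toluene in 224, turns in none and is too close to call in 13; this pair is among those counted.

When a further pair of the class is taken up, take the gap in the gas phase as the estimate of the gap in the conductor-like model of toluene, usually to within 0.4 kcal/mol; the barriers themselves move at least twice as far: 0.8 kcal/mol in the median against 0.2 kcal/mol; the 0.4 kcal/mol comes from the spread of the gaps' moves and says nothing of the error of the continuum model.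

With 0.1 kcal/mol, the move of this pair's gap lies within the allowance of 0.4 kcal/mol; the pair's order holds: the trifluoromethyl member has the lower barrier in the gas phase and in the conductor-like model of toluene.

How often such an estimate holds was counted on some computed cases of the class; for further cases it may hold less often.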